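The forecaster could see the drawn structures, the list of bonds that change and the kind of question asked; it could see no length, no bond order and no energy. The reactant is `C[C:3](=O)/[CH:6]=[C:5](/O)[C:1](N)=O`. In it C1 is the carbon of the amide group and is bonded to C5, the alkene carbon that bears the hydroxyl group. C6 is the other alkene carbon, and it is bonded to C3, the carbon of the acetyl group. The products are `C[C:3](=O)[C:1](N)=O` and `O[C:5]#[CH:6]`. Setting the two sides next to each other, C1-C3 forms, C1-C5 breaks and C3-C6 breaks. The two alkene carbons appear in the small product as a pair drawn with a triple bond, with the hydroxyl group on C5. The reacting atoms C1, C5, C6 and C3 form a ring of four atoms at the transition state.

The forecaster reasoned that the amide carbon would have to be partly bonded to two carbons at once. It reasoned that the two alkene carbons would have to be pushed toward a triple bond inside a small ring. The forecaster argued that a hydroxyl group should be a poor substituent for an alkyne, so that the products should be much less stable than the conjugated reactant. From a step with so unfavourable an energy balance it expected a saddle point that would look much like the products. The forecaster pictured both breaking bonds as stretched beyond ordinary single bonds there. The forecaster thought the two carbonyl groups might help by spreading out charge, but that they could not make up for what the small ring and the lost conjugation would cost. The barrier was expected to be high for the same reasons.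

The energies are electronic energies at B3LYP-D3/TZVP in the gas phase, each side as the set optimised it, each molecule on its own: the energies and the saddle point come from the RGD1 data set, which assigned the saddle point to this reaction with a trained classifier and reports no path followed from it at a DFT level. Ours are the bond orders (Wiberg, IAO basis) and the IAO charges, at B3LYP-D3(BJ)/def2-SVP on the set's geometries.

The geometry of the four-atom ring comes before the energies. For the bond between the amide carbon and the hydroxyl-bearing carbon, the optimised saddle point has C1-C5 measuring 2.26 Å at the transition state. On that distance: the forecast of 2.05 Å for C1-C5 came out 0.21 Å too short. The other breaking bond ties the acetyl carbon to C6, and here the structure shows C3-C6 measuring 1.60 Å. The forecast of 2.15 Å for C3-C6 came out 0.55 Å too long. The new bond between the two carbonyl carbons appears with C1-C3 measuring 1.88 Å.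

The bond orders describe the same picture in another currency. The calculation finds a C1-C5 bond order of 0.18 and a C3-C6 bond order of 0.77. Between the two carbonyl carbons there is a C1-C3 bond order of 0.52, and between the former alkene carbons a C5-C6 bond order of 2.01. Expressed as shares of each bond's own change, C1-C5 stands at 81% of its change in bond order, and C3-C6 stands at 23% of its change in bond order. For the forming bond, C1-C3 stands at 59% of its change in bond order. Across the set, on average the three forming and breaking bonds stand at 54% of their change in bond order. As to where the saddle point sits between the two sides, the blind forecast that the transition state would be late does not hold: this is a central transition state.

Now the energies. The split into the two products comes with a reaction energy of 49.5 kcal/mol. For the back reaction the data set has a reverse barrier above the separate products that comes to 49.5 kcal/mol. In the forward direction the saddle point stands for a barrier of 99.0 kcal/mol above the reactant. For this height, the blind forecast of 62.0 kcal/mol for the barrier came out 37.0 kcal/mol too low.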